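`CC[N:6]=[N+:9]=[N-:8].CO[C:4]1=[CH:3]CCC1=O>>CC[N:6]1[N:9]=[N:8][C@@H:3]2CCC(=O)[C@:4]12OC`

`N#CC[N:6]=[N+:9]=[N-:8].CO[C:4]1=[CH:3]CCC1=O>>CO[C@:4]12C(=O)CC[C@H:3]1[N:8]=[N:9][N:6]2CC#N`

The two reactions shown share their class: either one, taken from left to right as drawn, is a 1,3-dipolar cycloaddition of an azide to an alkene.

The single change between the two structures is the group on N6: an ethyl group in the ethyl member, a cyanomethyl group in the cyanomethyl member. The left-hand side of each reaction holds two separate molecules. One is the azide, a chain of three nitrogens in the order N6, N9, N8, with a formal positive charge on N9 and a formal negative charge on N8. The other is a five-membered carbon ring with a ketone group, whose neighbouring ring atom C4 carries a methoxy group and is double-bonded to C3. The right-hand side of each reaction holds one molecule, in which a new five-membered ring of N6, N9, N8, C3 and C4 shares the C4-C3 bond with the carbon ring. The bonds present on the right-hand side and absent on the left-hand side are N6-C4 and N8-C3. C4-C3 drops to a single bond, N6-N9 drops to a single bond, and the formal charges on N9 and N8 are gone. On both sides the changed group sits directly on N6, an atom whose bonds change: on the right-hand side N6 is a ring atom bonded to N9 and C4. In the cyanomethyl member a methylene carbon separates the cyano group from N6.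

Lower means further towards the negative; at 1.0 kcal/mol or less apart, two reaction energies are too close to call; both reaction energies are defined alike: the difference between the separate, relaxed molecules of the two sides, with the left-hand side subtracted; neither the kind of energy nor the medium changes: each number is an electronic reaction energy in the gas phase; the structures of reactants and products were optimised once, at B3LYP-D3(BJ)/def2-SVP, and both levels use them.

At M06-2X/def2-TZVP the ethyl member shows a reaction energy of -23.3 kcal/mol, the cyanomethyl member one of -25.1 kcal/mol; the difference comes to 1.8 kcal/mol, and the lower value belongs to the cyanomethyl member.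

For the reaction energy at ωB97M-V/def2-TZVP the calculation returns -27.5 kcal/mol for the ethyl member and -29.2 kcal/mol for the cyanomethyl member; the difference comes to 1.7 kcal/mol, and the lower value belongs to the cyanomethyl member.

The cyanomethyl member's reaction energy less the ethyl member's equals the energy of an exchange on paper, in which the cyanomethyl member's reaction runs forwards and the ethyl member's backwards.

The shifts from M06-2X/def2-TZVP to ωB97M-V/def2-TZVP are -4.2 kcal/mol (the ethyl member) and -4.1 kcal/mol (the cyanomethyl member); the difference was -1.8 kcal/mol and becomes -1.7 kcal/mol: a change of 0.1 kcal/mol.

For this class the count runs over 837 pairs, which draw on 758 reactions: this change of level shifts a reaction energy by 3.3 kcal/mol and the difference within a pair by 0.2 kcal/mol, median sizes; in eight pairs out of ten the difference changes by at most 0.4 kcal/mol; a lower member can be named at M06-2X/def2-TZVP in 538 pairs: at ωB97M-V/def2-TZVP the same member is lower in 514, the other in none, and the call is too close in 24; this pair is one of the pairs counted for the class.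

On a further pair from this class, the difference at ωB97M-V/def2-TZVP can be put equal to the one at M06-2X/def2-TZVP, a rule that is off by 0.4 kcal/mol or less eight times out of ten; the ranking is kept in 514 of 538 ranked pairs; one reaction energy alone shifts by 3.3 kcal/mol in the median, at least double the 0.2 kcal/mol of a difference; the counts compare one setting with the other and give no verdict on either level.

In this pair the difference changes by 0.1 kcal/mol, within the rule's 0.4 kcal/mol; the cyanomethyl member stays the lower member, at M06-2X/def2-TZVP and at ωB97M-V/def2-TZVP.

How often such an estimate holds was counted on some computed cases of the class; for further cases it may hold less often.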